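What is the barrier of the step `[CH3:7][OH:6].c1ccc(/[N:4]=[CH:2]/c2cccnc2)cc1>>[CH2:7]=[O:6].c1ccc([NH:4][CH2:2]c2cccnc2)cc1`, and how far does it differ from one surrounding to another?

Start with the groups at the reacting atoms. In the imine `[CH:2](=[N:4]\c1ccccc1)/c1cccnc1`, N4 carries a phenyl ring and C2 carries one hydrogen and a pyridine ring, attached at a ring carbon one atom removed from the ring nitrogen. A double bond joins C2 to N4, and N4 bears no hydrogen. In the alcohol `[CH3:7][OH:6]`, C7 carries three hydrogens, H7 among them, and O6 carries H6. The products as drawn are formaldehyde `C=O` and the secondary amine `c1ccc(NCc2cccnc2)cc1`.

Reading across the arrow, H7-C7 breaks and H7-C2 forms, so H7 passes from C7 to C2. O6-H6 breaks and H6-N4 forms, so H6 passes from O6 to N4. Two bonds form and two break, all in the same step. The two atoms of the imine double bond are the two that receive hydrogen, and the two bonded heavy atoms of the alcohol are the two that give it up. C2 ends with two hydrogens, the one it began with and the former H7, and stands as a methylene group between the pyridine ring and N4. N4 ends with the former H6 and its phenyl ring. The two hydrogens left on C7 become those of formaldehyde, and both six-membered rings keep their bonds as drawn. What the structures leave open is the height of the saddle point that links the two sides.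

Energies are electronic, at B3LYP-D3(BJ)/def2-SVP; the barrier is counted from the complex of the two partners; each number in a solvent rests on single points at the gas-phase geometries and is set against the gas phase; 0.5 kcal/mol or less counts as about the same. For this transfer of two hydrogens the calculation gives a barrier of 34.5 kcal/mol in the gas phase. In acetonitrile the conductor-like model lowers the barrier by 0.7 kcal/mol and SMD lowers it by 0.9 kcal/mol. In toluene the conductor-like model lowers the barrier by 0.3 kcal/mol and SMD lowers it by 0.2 kcal/mol: both count as about the same as in the gas phase. Acetonitrile and toluene leave the barrier about where the other does, 0.4 kcal/mol apart, both in the conductor-like model. The charges are IAO charges. The named atoms are C2 and N4 of the imine, C7 and O6 of the alcohol, and the hydrogens H7 and H6; at them H7-C2 and H6-N4 form, H7-C7 and O6-H6 break, C7-O6 rises to a double bond and C2-N4 drops to a single bond. At the transition state the named atoms bear 0.25 e less charge, signs aside, than at the reactant end of the path. Of every 100 steps computed alike whose named atoms bear over 0.10 e less charge, signs aside, at the transition state, acetonitrile in the conductor-like model lowers the barrier in 31, leaves it about the same in 35 and raises it in 34: this step is one of the 31 with the lower barrier; in SMD acetonitrile lowers this step's barrier.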